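Look at what the forecaster had in front of it, and you will see how little that was: the structures, the bonds that change, the level, the medium and the question. Here is the reaction as drawn: `[c:3]1([cH:1][c:5](ccc1O)O)C(CCc1ccc(O)cc1O)=O.[CH3:6]>>C1=[C:5]([C@H:1]([CH3:6])[C:3](C(=O)CCc2ccc(O)cc2O)C(=C1)O)O`. In kind, the step is an attack of a small carbon radical on a carbon of a six-membered aromatic ring. You can read the same things off the drawing. The methyl carbon is C6. The ring carbon C1 carries a hydrogen and sits between C3, which bears the acyl chain, and C5, which bears a hydroxyl group. In the product C1 carries the methyl group, C1-C6 is the one new bond, and C3-C1 and C1-C5 drop to single bonds. What could the forecaster not see? Any energy and any length.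

So how did it reason? The forecaster reasoned that no bond would break beyond the loss of pi character, so the step should be early. It reasoned that the methyl radical was reactive and only weakly polar. It reasoned that spin in the adduct would sit on C3, on C5 and on the ring carbon para to C1. It mistakenly thought that each of these positions carried a stabilising group (only C3 and C5 do, as the para carbon bears just a hydrogen), and it expected the acyl carbonyl on C3 to help most. Those groups should lower the electronic barrier relative to plain benzene. The forecaster reasoned that the free energy barrier would be dominated by the cost of joining two separate species. And the forming bond? An early transition state should leave C1-C6 long compared with its final length, with C1 only starting to pyramidalise. The forecaster expected that length to lie close to the typical value for benzene.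

Now you can open the calculation. The measure is gas-phase free energy (low modes treated after Grimme, at 298 K and 1 atm), from the isolated molecules. The source of the energies and coordinates is OrbMol v2, which is a neural network potential.

How high is the climb? You are looking at a 16.8 kcal/mol barrier. The blind forecast of 15.0 kcal/mol for the barrier turned out 1.8 kcal/mol too low. What about the balance between the two sides? Here you get a reaction energy that comes to -10.4 kcal/mol between the separate, relaxed molecules of both sides. The barrier is that of one starting conformer.

Turn now to the ring bonds on either side of the new one. You find C3-C1 measuring 1.40 Å at the reactant end and C1-C5 at 1.38 Å at the start of the path. Next come C3-C1 at 1.42 Å in the transition structure and C1-C5 at 1.40 Å at the saddle point. Then you have a C3-C1 separation of 1.51 Å at the end of the path, C1-C5 at 1.49 Å at the product end of the path and C1-C6 at 1.55 Å at the end of the path.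

And the forming bond at the top of the barrier? The computation shows a C1-C6 distance of 2.26 Å in the transition state. The guess of 2.30 Å for C1-C6 lay 0.04 Å too long. The potential stands in for ωB97M-V in def2-TZVPD. To agree with DFT on like steps, the energy of the separated reactants was raised by four tenths of a kcal/mol.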